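`CC(C)(C)O[C:5]1=[CH:8][C@H:9](C)[N:2]=[N:3][CH2:1]1`

A tert-butoxy group on C5 and a methyl group on C9 are the substituents that the drawn structures place on the reacting atoms: `CC(C)(C)O[C:5]1=[CH:8][C@H:9](C)[N:2]=[N:3][CH2:1]1>>CC(C)(C)O[C:5](/[CH:8]=[CH:9]\C)=[CH2:1].[N:3]#[N:2]`. The step drawn here, read from left to right, is a retro-Diels-Alder loss of dinitrogen from a 3,6-dihydropyridazine to a diene.

The reactant `C[C@H:9]1[CH:8]=[C:5](OC(C)(C)C)[CH2:1][N:3]=[N:2]1` is a six-membered ring of four carbons and two nitrogens, linked in the order C1, C5, C8, C9, N2, N3 and closed by the bond from N3 to C1. It holds two double bonds, C8-C5 and N3-N2. C1 is a methylene carbon, bonded to N3 and to C5. C5 bears the tert-butoxy group through its oxygen and carries no hydrogen. C8 carries one hydrogen and no other substituent. C9 carries one hydrogen and the methyl group, is bonded to N2, and is a stereocentre with its configuration drawn. N2 and N3 carry no substituent.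

Two bonds break, C9-N2 and C1-N3, and these are the two single bonds that hold the nitrogen pair in the ring. N3-N2 rises to a triple bond, and the pair leaves as dinitrogen, `N#N`. C8-C5 drops to a single bond, while C9-C8 and C5-C1 each rise to a double bond. The product `[CH2:1]=[C:5](/[CH:8]=[CH:9]\C)OC(C)(C)C` is an open chain with two new double bonds: C1 is now a terminal methylene carbon on C5, and C9, now bearing one hydrogen and the methyl group, is a stereocentre no longer, with its methyl group and C5 drawn cis across the new double bond to C8.

Barriers from the reactant at its lowest located minimum, in electronic energy, in the gas phase, on geometries optimised at B3LYP-D3(BJ)/def2-SVP. From M06-2X/def2-TZVP to ωB97M-V/def2-TZVP this step's barrier goes from 15.6 kcal/mol to 16.8 kcal/mol: by +1.2 kcal/mol. Among the 326 steps of its class computed alike the median move is +1.1 kcal/mol; between +0.9 kcal/mol and +1.5 kcal/mol lie eight of ten: this step lies inside that span. For a next step of this class computed alike: add the class's median to the barrier at M06-2X/def2-TZVP and allow for 0.4 kcal/mol: so near the sum came to the barrier at ωB97M-V/def2-TZVP in eight of ten or more of these steps. On this step itself 15.6 kcal/mol with the median added gives 16.7 kcal/mol, 0.1 kcal/mol from the 16.8 kcal/mol at ωB97M-V/def2-TZVP: within that allowance.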